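What does this step do at its labelled atoms, and what barrier does the calculation give for it? In the reactant `N#Cc1cccc([C@H:9]([CH:6]=[CH2:4])[O:5][C:2]#[N:1])c1`, C9 carries one hydrogen, a benzene ring with a cyano group meta to C9, the vinyl group of C6 and C4, and the oxygen O5; O5 is bonded to C2, and C2 is triple-bonded to N1. The product is `N#Cc1cccc(/[CH:9]=[CH:6]\[CH2:4][N:1]=[C:2]=[O:5])c1`. The step drawn here, read from left to right, is a [3,3]-sigmatropic rearrangement of an allylic cyanate or thiocyanate to an isocyanate or isothiocyanate. N1-C4 forms and O5-C9 breaks. C2-O5 rises to a double bond, while N1-C2 goes from a triple to a double bond. C9-C6 rises to a double bond and C6-C4 drops to a single bond. At the saddle point the reacting atoms N1, C2, O5, C9, C6 and C4 form a ring of six atoms. In the product, C4 is a methylene group between C6 and N1. C9, a stereocentre in the reactant, is an alkene carbon in the product, and the double bond is drawn cis, with the benzene ring and C4 on one side. All barriers rest on electronic energies from B3LYP-D3(BJ)/def2-SVP; the zero of every barrier is the reactant at its lowest located minimum; no structure was relaxed in a solvent model: each such model acts on the gas-phase geometries as they are. For this step the calculation gives a barrier of 10.7 kcal/mol in a conductor-like polarizable continuum model of acetonitrile and of 9.8 kcal/mol in the SMD (solvation model based on density) continuum model of acetonitrile, and the shift is -0.9 kcal/mol. With 384 steps of this class counted, the barrier shifts by a median of -0.7 kcal/mol, in eight of ten steps by -1.3 kcal/mol to -0.3 kcal/mol; this step is one of the counted; it lies within that span. For a further step that belongs to this class, to get the barrier in the SMD model of acetonitrile, take 0.7 kcal/mol off the one in the conductor-like model of acetonitrile; the margin on that is 0.6 kcal/mol (so far does the span reach from its median); that margin is on the change of model alone; the margin of this class is larger than half of its median shift (0.6 kcal/mol against 0.7 kcal/mol): in eight of ten counted steps the barrier shifts the same way, by -1.3 kcal/mol at one end and -0.3 kcal/mol at the other. With this step's own numbers the rule reads 10.7 kcal/mol less 0.7 kcal/mol, or 10.0 kcal/mol; in the SMD model of acetonitrile the calculation finds 9.8 kcal/mol, and that leaves 0.2 kcal/mol, inside the margin; without the 0.7 kcal/mol of the rule the gap is 0.9 kcal/mol.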